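Exam question: for the step `c1ccc([N+:1](=[CH2:2])[O-:5])cc1.C[C:8]#[C:4]c1ccco1>>C[C:8]1=[C:4](c2ccco2)[O:5][N:1](c2ccccc2)[CH2:2]1`, what barrier and what reaction energy does each level of theory give, and how far does each barrier lie from the value at the level of the optimisation?

The ring of reacting atoms at the saddle point has five members: N1, C2, C8, C4 and O5. As drawn, from left to right, this step is a 1,3-dipolar cycloaddition of a nitrone to an alkyne. On the left, N1 bears the phenyl ring and a positive formal charge, O5 bears a negative formal charge, and C2 is a methylene end. In the other molecule, C4 bears the furan ring and C8 the methyl group. Two bonds form, C2-C8 and O5-C4. C2-N1 drops to a single bond. C8-C4, a triple bond on the left, stands as a double bond on the right. The product as drawn holds a ring of five atoms.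

The saddle point and the minima on both sides were optimised at B3LYP-D3(BJ)/def2-SVP in the gas phase. Every other level here is a single point on those structures. How high is the barrier at the level of the optimisation, and what does each single point give?

What follows is electronic energy at B3LYP-D3(BJ)/def2-SVP in the gas phase, with each barrier counted from the separated molecules, wherever nothing else is named. The step has a barrier that comes to 5.6 kcal/mol above the separated molecules, in electronic energy at B3LYP-D3(BJ)/def2-SVP in the gas phase. For the whole reaction, the calculation gives a reaction energy of -53.0 kcal/mol between the separate, relaxed molecules of the two sides, in electronic energy at B3LYP-D3(BJ)/def2-SVP in the gas phase.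

Now the single points, method by method and basis set by basis set. The first one, B3LYP/6-31G(d), stands alone for its method. It yields a barrier that comes to 13.0 kcal/mol above the separated molecules, in electronic energy at B3LYP/6-31G(d)//B3LYP-D3(BJ)/def2-SVP in the gas phase. Its energy for the whole reaction is a reaction energy of -45.7 kcal/mol between the separate, relaxed molecules of the two sides, in electronic energy at B3LYP/6-31G(d)//B3LYP-D3(BJ)/def2-SVP in the gas phase. In electronic energy in the gas phase, the change from B3LYP-D3(BJ)/def2-SVP to B3LYP/6-31G(d)//B3LYP-D3(BJ)/def2-SVP raises the barrier, counted from the separated molecules, by 7.4 kcal/mol.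

Keeping that basis set, the next single point has a barrier that comes to 9.1 kcal/mol above the separated molecules, in electronic energy at M06-2X/6-31G(d)//B3LYP-D3(BJ)/def2-SVP in the gas phase. Beside it stands a reaction energy of -56.9 kcal/mol between the separate, relaxed molecules of the two sides, in electronic energy at M06-2X/6-31G(d)//B3LYP-D3(BJ)/def2-SVP in the gas phase. In electronic energy in the gas phase, the change from B3LYP-D3(BJ)/def2-SVP to M06-2X/6-31G(d)//B3LYP-D3(BJ)/def2-SVP raises the barrier, counted from the separated molecules, by 3.5 kcal/mol.

The same method with the next basis set has a barrier that comes to 11.3 kcal/mol above the separated molecules, in electronic energy at M06-2X/6-311+G(d,p)//B3LYP-D3(BJ)/def2-SVP in the gas phase. For the two sides, this single point has a reaction energy of -51.0 kcal/mol between the separate, relaxed molecules of the two sides, in electronic energy at M06-2X/6-311+G(d,p)//B3LYP-D3(BJ)/def2-SVP in the gas phase. In electronic energy in the gas phase, the change from B3LYP-D3(BJ)/def2-SVP to M06-2X/6-311+G(d,p)//B3LYP-D3(BJ)/def2-SVP raises the barrier, counted from the separated molecules, by 5.7 kcal/mol.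

The remaining method enters with two basis sets. The first of them has a barrier that comes to 11.9 kcal/mol above the separated molecules, in electronic energy at ωB97X-D/6-311+G(d,p)//B3LYP-D3(BJ)/def2-SVP in the gas phase. Its companion is a reaction energy of -50.5 kcal/mol between the separate, relaxed molecules of the two sides, in electronic energy at ωB97X-D/6-311+G(d,p)//B3LYP-D3(BJ)/def2-SVP in the gas phase. In electronic energy in the gas phase, the change from B3LYP-D3(BJ)/def2-SVP to ωB97X-D/6-311+G(d,p)//B3LYP-D3(BJ)/def2-SVP raises the barrier, counted from the separated molecules, by 6.3 kcal/mol.

The second basis set closes the series with a barrier that comes to 13.5 kcal/mol above the separated molecules, in electronic energy at ωB97X-D/def2-TZVP//B3LYP-D3(BJ)/def2-SVP in the gas phase. The two sides stand at a reaction energy of -50.1 kcal/mol between the separate, relaxed molecules of the two sides, in electronic energy at ωB97X-D/def2-TZVP//B3LYP-D3(BJ)/def2-SVP in the gas phase. In electronic energy in the gas phase, the change from B3LYP-D3(BJ)/def2-SVP to ωB97X-D/def2-TZVP//B3LYP-D3(BJ)/def2-SVP raises the barrier, counted from the separated molecules, by 7.9 kcal/mol.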